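`C[B:1](C)[CH2:5][C:8](c1ccccc1F)=[O:9]`

Two methyl groups sit on the boron atom B1, and a methylene group, C5, stands next to the carbonyl carbon C8 in the reaction as drawn, `C[B:1](C)[CH2:5][C:8](c1ccccc1F)=[O:9]>>C[B:1](C)[O:9][C:8](c1ccccc1F)=[CH2:5]`. The step drawn here, read from left to right, is a 1,3-shift of boron from carbon to oxygen in an alpha-boryl ketone. In the reactant `C[B:1](C)[CH2:5][C:8](=[O:9])c1ccccc1F`, B1 is bonded to three carbon atoms: the two methyl carbons and C5. C5 carries two hydrogens and links B1 to C8. C8 is double-bonded to the oxygen O9 and also bears a benzene ring. That ring has a fluorine atom on the ring carbon adjacent to the one attached to C8. Read in order, B1, C5, C8 and O9 make up a chain with boron at one end and oxygen at the other. Neither structure carries a formal charge, and the product `C=C(OB(C)C)c1ccccc1F` holds the same atoms as the reactant, so the two are isomers.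

From left to right, the new bond B1-O9 forms and B1-C5 breaks. C5-C8 rises to a double bond, and C8-O9 drops to a single bond. One bond thus forms, one breaks, and two change their order. In the product, B1 is bonded to the two methyl carbons and to O9, so boron carries two carbons and one oxygen. O9 goes from one bonded neighbour to two, and it now bridges B1 and C8. C5 loses its link to boron and is left as a methylene end of the new double bond, still carrying its two hydrogens. No hydrogen moves in this step. C8 is bonded to three atoms in both structures: C5, O9 and the ring carbon. The fluorinated benzene ring therefore stays on C8, which in the product is the carbon of the double bond that carries O9. The two methyl groups stay on B1, the fluorine stays on its ring carbon, and no bond of the ring takes part.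

A bond's progress is the share made of its change in Wiberg bond order from end to end of the path; the energies, electronic, in the gas phase, at B3LYP-D3(BJ)/def2-SVP, count from the minimum at the reactant end of the path. 8.3 kcal/mol is the barrier, -18.4 kcal/mol the reaction energy. The saddle point has B1-O9 at 1.56 Å (bond order 0.72) and B1-C5 at 1.89 Å (bond order 0.55). At the saddle point the two forming and breaking bonds have come 51% of their way on the mean; its class, 32 steps computed alike, has a median of 52%, with eight of ten from 50% to 54%: this step lies at the lower edge of that span, within a point of its end. Of these steps the half with a reaction energy of -14.0 kcal/mol or under has its saddle points at a median of 51%, the other half at 52%: within a point of each other: in this class the two halves do not part; this step is of the more downhill half. Beside two other classes computed alike, from the most downhill on, each with its median reaction energy and the median of how far the bonds have come at its saddle points: 88 steps of the kind an allylboration of an aldehyde: -35.9 kcal/mol, 38%; this step's own class, 32 steps: -14.0 kcal/mol, 52%; 34 steps of the kind a sulfoxide syn elimination: +1.1 kcal/mol, 50%. Within 2 points of the median of this step's class: there lie eight of ten or more of its steps, and so much a next step of the class has to allow for. At the more reliable ωB97M-V/def2-TZVP the median reaction energy for the sulfoxide syn elimination would be about +10 kcal/mol in place of +1.1 kcal/mol.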